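Let us put the two reactions side by side on the board. The methyl member is `C[C:8]([CH:2]=[CH2:1])=[CH2:4].C/[CH:5]=[CH:7]/[N+](=O)[O-]>>C[C:8]1=[CH:2][CH2:1][C@H:5](C)[C@@H:7]([N+](=O)[O-])[CH2:4]1`, and the cyano member is `N#C[C:8]([CH:2]=[CH2:1])=[CH2:4].C/[CH:5]=[CH:7]/[N+](=O)[O-]>>C[C@@H:5]1[CH2:1][CH:2]=[C:8](C#N)[CH2:4][C@H:7]1[N+](=O)[O-]`. The nitroalkene `C/[CH:5]=[CH:7]/[N+](=O)[O-]` is shared by the two. What changes is the group on C8 of the diene: a methyl group in `[CH2:1]=[CH:2][C:8](=[CH2:4])C`, a cyano group in `[CH2:1]=[CH:2][C:8](=[CH2:4])C#N`. C8 itself takes up no new bond. It stands next to C4, the terminus that bonds to C7, the carbon bearing the nitro group. The other terminus, C1, lies two atoms away from C8 and bonds to C5, the carbon bearing the methyl group of the nitroalkene. The new bonds are C1-C5 and C4-C7, and the reacting atoms close a ring of six atoms, exo in both cases.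

What would one say from the drawings alone? The forecaster reasoned that the nitro group makes the alkene the taker of electrons, so that a richer diene should react over a lower barrier. It thought that methyl would help as a weak donor and that cyano would work against the pairing. The forecaster argued that the orientation drawn would be the unfavourable one for the methyl diene and the matched one for the cyano diene. Weighing the two, the forecaster expected the methyl diene to keep the lower barrier.

Before any energy goes on the board, our convention: energies are given in electronic energy at ωB97M-V/def2-TZVP//B3LYP-D3(BJ)/def2-SVP in the gas phase, unless something else is named, and a barrier is counted from the separated molecules. On which diene comes out below: the blind forecast that the methyl member would have the lower barrier does not hold: the barrier in electronic energy above the separated molecules at ωB97M-V/def2-TZVP//B3LYP-D3(BJ)/def2-SVP in the gas phase for the methyl member, 18.6 kcal/mol, is higher than that for the cyano member, 17.3 kcal/mol. Written as a difference, the barrier in electronic energy above the separated molecules at ωB97M-V/def2-TZVP//B3LYP-D3(BJ)/def2-SVP in the gas phase of the cyano member lies 1.3 kcal/mol below that of the methyl member. The blind forecast of 2.0 kcal/mol for the gap by which the methyl member would lie below the other, both barriers taken in electronic energy above the separated molecules at ωB97M-V/def2-TZVP//B3LYP-D3(BJ)/def2-SVP in the gas phase, came out 3.3 kcal/mol too large.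

Now we look at the saddle points, and for that the bond orders are of Wiberg's kind, in the IAO basis, at B3LYP-D3(BJ)/def2-SVP. As to position along the path, the transition state is early in both members. We begin with the bond at the remote terminus: the share of its change in bond order that C1-C5 has made at the transition state of the cyano member, 35%, is smaller than that at the transition state of the methyl member, 41%. For the rest of the bond making, the two members are about the same in the mean share of their change in bond order that the two forming bonds have made and the share of its change in bond order that C4-C7 has made, all at the transition state. Inside the cyano saddle point, at the transition state of the cyano member, C1-C5 and C4-C7 are about equally far along. How evenly do all six bonds change? In the calculation, the synchronicity at the transition state of the methyl member, 0.80, is smaller than that at the transition state of the cyano member, 0.94. Where the step ends comes next: the reaction energy in electronic energy between the separate, relaxed molecules of the two sides at ωB97M-V/def2-TZVP//B3LYP-D3(BJ)/def2-SVP in the gas phase for the methyl member, -49.7 kcal/mol, and that for the cyano member, -49.5 kcal/mol, are about the same. We close with the geometry's own level, where the calculation gives an 11.5 kcal/mol barrier in electronic energy above the separated molecules at B3LYP-D3(BJ)/def2-SVP in the gas phase for the methyl member and a 10.5 kcal/mol barrier in electronic energy above the separated molecules at B3LYP-D3(BJ)/def2-SVP in the gas phase for the cyano member.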